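Which bonds change in the step `C[C:4]1=[CH:1][CH:10]=[C:3](C#N)[CH2:7][S:8](=O)(=O)[CH2:9]1>>C[C:4](/[CH:1]=[CH:10]\[C:3](C#N)=[CH2:7])=[CH2:9].O=[S:8]=O`, and which molecules stand on its two sides?

C7-S8 and C9-S8 have to break, and S8 departs with both of its oxygens. The step drawn here, read from left to right, is a cheletropic loss of sulfur dioxide from a 2,7-dihydrothiepine 1,1-dioxide to a hexa-1,3,5-triene whose middle double bond is cis along the chain.

The reactant is a seven-membered ring of six carbons and one sulfur. S8 stands between the methylene carbons C7 and C9 and carries two doubly bonded oxygens. C7 is joined to C3, which bears the cyano group, and C9 is joined to C4, which bears a methyl group. C10 and C1, each with one hydrogen, complete the ring between C3 and C4. C3-C10 and C1-C4 are drawn as double bonds.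

On the product side the ring is gone: one molecule is sulfur dioxide, holding S8, and the other is an open chain of six carbons running C9, C4, C1, C10, C3, C7. No new bond joins atoms that were apart in the reactant. C7-C3 rises to a double bond, C10-C1 rises to a double bond and C4-C9 rises to a double bond. C3-C10 drops to a single bond and C1-C4 drops to a single bond. C7 and C9 are the two methylene ends of the chain, each with its two hydrogens.

All energies are electronic energies in the gas phase; each reaction energy is taken between the separate, relaxed molecules of the two sides; one set of geometries, optimised at B3LYP-D3(BJ)/def2-SVP, serves both levels. The reaction energy of this step is 19.8 kcal/mol at B3LYP-D3(BJ)/def2-SVP, 25.6 kcal/mol at ωB97M-V/def2-TZVP: a shift of +5.8 kcal/mol. For this class (137 counted steps), the same change of level shifts the reaction energy by +7.2 kcal/mol in the median, by +5.3 kcal/mol to +8.6 kcal/mol in eight of ten; this step, one of those counted, lies inside that span. With a further step of this class in hand, add 7.2 kcal/mol to its reaction energy at B3LYP-D3(BJ)/def2-SVP to estimate the one at ωB97M-V/def2-TZVP; 1.9 kcal/mol is the margin, that span's farthest reach from its median; what the margin covers is the shift's spread among the counted steps, not the error of either level. On this step: 19.8 kcal/mol plus 7.2 kcal/mol gives 27.0 kcal/mol, against 25.6 kcal/mol at ωB97M-V/def2-TZVP; the difference, 1.4 kcal/mol, is inside the margin.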